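The question is which bonds change in the step `Br[C:3]([CH:7]=[CH2:4])=[CH2:8].C[CH:9]=[O:2]>>C[C@H:9]1[CH2:4][CH:7]=[C:3](Br)[CH2:8][O:2]1`, and what its barrier comes to. The step drawn here, read from left to right, is a hetero-Diels-Alder reaction of a diene with a heterodienophile. C4-C9 and C8-O2 have to be made, and these two are the new bonds. C4-C7 and C3-C8 each drop to a single bond, C9-O2 drops to a single bond, and C7-C3 rises to a double bond. The diene `[CH2:4]=[CH:7][C:3](=[CH2:8])Br` is a chain of four carbons with methylene ends C4 and C8 and bromine on the inner carbon C3; the other inner carbon, C7, bears one hydrogen. The heterodienophile `C[CH:9]=[O:2]` is acetaldehyde, with the methyl group and one hydrogen on the carbonyl carbon C9 and with O2 as the carbonyl oxygen. In `C[C@H:9]1[CH2:4][CH:7]=[C:3](Br)[CH2:8][O:2]1` a six-membered ring containing O2 is new, and C9 now bears the methyl group, one hydrogen, C4 and O2. Both barriers count from the separated molecules, at B3LYP-D3(BJ)/def2-SVP in the gas phase, with geometries and harmonic frequencies of that level; in this class two molecules meet at the saddle point. To the electronic barrier is added the change in zero-point energy, the energy that a molecule's vibrations keep even at absolute zero. In electronic energy the barrier is 22.0 kcal/mol, with zero-point energy 24.5 kcal/mol: this step's correction comes to +2.5 kcal/mol. Among 630 steps of this class the correction runs from +1.4 kcal/mol to +2.5 kcal/mol in four cases of five, with +2.0 kcal/mol as its median; the step told here lies at the upper end of that range. An estimate for a further step of the class: its electronic barrier and 2.0 kcal/mol on top, give or take 0.6 kcal/mol; at least four counted steps in five bear that out. On this step the rule predicts 24.0 kcal/mol, the calculation finds 24.5 kcal/mol, 0.5 kcal/mol away, inside the margin.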